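`CC[C:7]#[N+:4][CH2-:1].C[Se][CH:3]=[CH2:9]`

How far does one group on C3 move the barrier of this ring-forming step? Let's draw the methylseleno member: `CC[C:7]#[N+:4][CH2-:1].C[Se][CH:3]=[CH2:9]>>CC[C:7]1=[N:4][CH2:1][C@H:3]([Se]C)[CH2:9]1`. In the pentafluoroethyl member, the partner `[CH2-:1][N+:4]#[C:7]CC` stays as it is, and the other molecule becomes `[CH2:9]=[CH:3]C(F)(F)C(F)(F)F`. Let's read the drawing. C7 and C1 flank N4 in one molecule, and C3 is double-bonded to C9 in the other. C1 joins C3 and C7 joins C9, so a ring closes through N4. Two bonds form, C1-C3 and C7-C9. The group we are changing stands directly on C3, an atom that takes part in one of those new bonds, and C9 sits next to it and carries two hydrogens.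

That leaves us with three questions. What happens to the barrier? Does the bond at C3 look different at the transition state? And what about the bond one atom away, at C9?

We need a convention for the energies: unless something else is named, an energy here is an electronic energy at ωB97M-V/def2-TZVP on geometries from B3LYP-D3(BJ)/def2-SVP in the gas phase and a barrier is counted from the separated molecules. For the barrier itself, from the methylseleno member to the pentafluoroethyl member the barrier in electronic energy above the separated molecules at ωB97M-V/def2-TZVP//B3LYP-D3(BJ)/def2-SVP in the gas phase goes down by 5.3 kcal/mol, from 4.6 kcal/mol to -0.7 kcal/mol.

Now we take each transition state in turn, and we begin at the carbon bearing the group, with C1-C3. For what comes now, bond orders are Wiberg bond orders in the IAO basis, at B3LYP-D3(BJ)/def2-SVP. In the calculation, C1-C3 stands at 20% of its change in bond order at the transition state of the methylseleno member, and C1-C3 stands at 15% of its change in bond order at the transition state of the pentafluoroethyl member. As for the distance, C1-C3 at the transition state of the methylseleno member, 2.62 Å, is shorter than that bond at the transition state of the pentafluoroethyl member, 2.66 Å.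

Then we move to C9 and the bond C7-C9. Here the two members are about the same in the C7-C9 distance and the share of its change in bond order that C7-C9 has made, all at the transition state.

Within each member, we can set the two new bonds side by side: C1-C3 at the transition state of the methylseleno member, 2.62 Å, is longer than C7-C9, 2.38 Å, and C1-C3 at the transition state of the pentafluoroethyl member, 2.66 Å, is longer than C7-C9, 2.40 Å. In terms of bond order, at the transition state of the methylseleno member, C7-C9 and C1-C3 are about equally far along. Along the path, the transition state is early in both members.

Where does the step end? The reaction energy in electronic energy between the separate, relaxed molecules of the two sides at ωB97M-V/def2-TZVP//B3LYP-D3(BJ)/def2-SVP in the gas phase for the methylseleno member, -78.7 kcal/mol, is higher than that for the pentafluoroethyl member, -81.8 kcal/mol.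

Back to the barriers, now on the geometries' own footing: the barrier in electronic energy above the separated molecules at B3LYP-D3(BJ)/def2-SVP in the gas phase for the pentafluoroethyl member, -4.3 kcal/mol, is lower than that for the methylseleno member, 2.3 kcal/mol.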